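Note to self on this one. What the forecaster could see: the two structures, the bonds that change, the level, the medium and the questions asked. What it could not see: any number from the calculation, so no energy, no length, no bond order and no charge.

The step as drawn: `CCC(=O)[C:6]1=[CH:8][CH:2]=[CH:9][C:5](C)(C)[S:3]1>>CCC(=O)[C:6](/[CH:8]=[CH:2]\[CH:9]=[C:5](C)C)=[S:3]`.

As drawn, from left to right, this step is a six-electron ring opening of a 2H-thiopyran, in which the bond from sulfur to the saturated ring carbon breaks, to an open-chain thiocarbonyl compound with a cis middle double bond.

Reading the reactant: it has a six-membered ring with one sulfur atom and two carbon-carbon double bonds. S3 is bonded to C5 and to C6. C5 carries the two methyl groups, and C6 carries the propanoyl group. The ring double bonds are drawn between C6 and C8 and between C2 and C9. In the product the ring is gone, and the open chain runs S3, C6, C8, C2, C9, C5. Going through the drawing bond by bond: S3-C5 breaks. S3-C6 rises to a double bond, C5-C9 rises to a double bond, and C2-C8 rises to a double bond. C9-C2 drops to a single bond, and C8-C6 drops to a single bond. Nothing enters or leaves the molecule.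

Now the forecaster's line of thought. The forecaster reasoned that the two methyl groups would raise the energy of the ring. It also argued that they would end up on a conjugated alkene terminus in the product. Both effects should push toward opening and should bring the barrier down. The propanoyl group on C6 should conjugate with the new thiocarbonyl, and that too should help. The forecaster thought a thiocarbonyl intrinsically weak compared with a carbonyl. It concluded that the open form should lie above the ring. The barrier should reflect both pulls, with the groups helping and the weak thiocarbonyl working against them. From an open form lying above the ring, the forecaster inferred a transition state that would resemble the product. S3-C5 should then be stretched well past its length in the intact ring. The forecaster concluded that the transition state would be late.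

So how high is the climb? What follows is free energy (low modes after Grimme, 1 M) at ωB97M-V/def2-TZVP on geometries from B3LYP-D3(BJ)/def2-SVP in the gas phase, with each barrier counted from the reactant at its lowest located minimum, wherever nothing else is named. For the opening of this ring, the calculation gives a 29.8 kcal/mol barrier at ωB97M-V/def2-TZVP//B3LYP-D3(BJ)/def2-SVP in the gas phase, in free energy (low modes after Grimme, 1 M), above the reactant at its lowest located minimum. The blind forecast of 23.0 kcal/mol for the barrier in free energy (low modes after Grimme, 1 M) above the reactant at its lowest located minimum at ωB97M-V/def2-TZVP//B3LYP-D3(BJ)/def2-SVP in the gas phase proved 6.8 kcal/mol too low. The step as a whole carries a 19.0 kcal/mol reaction energy at ωB97M-V/def2-TZVP//B3LYP-D3(BJ)/def2-SVP in the gas phase, in free energy (low modes after Grimme, 1 M), between the reactant and the product, each at its lowest located minimum.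

Is the saddle point a genuine one? The optimised structure has a single imaginary frequency of 235i cm-1, and the path has a single stage.

Next, the breaking bond itself. The computed structures have S3-C5 at 1.86 Å at the reactant end of the path and S3-C5 at 2.65 Å at the transition state. The forecast of 2.40 Å for S3-C5 proved 0.25 Å too short.

That leaves the electrons. Charges are IAO charges and bond orders are Wiberg bond orders in the IAO basis, at B3LYP-D3(BJ)/def2-SVP. The sulfur atom carries 0.14 e on S3 at the reactant end of the path, then -0.09 e on S3 at the transition state. Its partner across the breaking bond carries -0.01 e on C5 at the reactant end of the path, then 0.13 e on C5 at the transition state.

What do the other ring bonds look like at the saddle point? The three drawn as gaining a double bond appear as S3-C6 with a bond order of 1.48, C5-C9 with a bond order of 1.46 and C2-C8 with a bond order of 1.44. The two drawn as losing one appear as C9-C2 with a bond order of 1.37 and C8-C6 with a bond order of 1.35.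

And how far has the breaking bond gone? The saddle point has S3-C5 with a bond order of 0.27. S3-C5 has covered 76% of the way to its product bond order. The blind forecast that the transition state would be late holds: the saddle point is late.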